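How high is the barrier of the step `CCC(=O)[C:9]1=[C:1](OC)[CH2:8][C:5](=O)[O:7][CH2:3]1>>CCC(=O)[C:9]([C:1](OC)=[CH2:8])=[CH2:3].O=[C:5]=[O:7]`, and how far does that number differ from one level of theory to another?

Two bonds have to break, C8-C5 and C3-O7, and no two atoms that are apart in the reactant join. C8-C1 rises to a double bond, C9-C3 rises to a double bond, O7-C5 rises to a double bond, and C1-C9 drops to a single bond. The reactant is a six-membered ring of C9, C1, C8, C5, O7 and C3. C9 carries the ketone side chain, C1 carries the methoxy group, and C5 carries a doubly bonded oxygen besides O7. With C8-C5 and C3-O7 gone, C5 leaves with its two oxygens as carbon dioxide, and the chain of C8, C1, C9 and C3 is the diene. The step drawn here, read from left to right, is a retro-hetero-Diels-Alder loss of carbon dioxide from a 3,6-dihydro-2-pyranone to a diene.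

The saddle point and the minima on both sides were optimised at B3LYP-D3(BJ)/def2-SVP, and every other level is a single point on those geometries. What does each other level do to the barrier of the geometry's own level? How high is the barrier at each of them? And what is the reaction energy at each?

Energies are given in electronic energy at B3LYP-D3(BJ)/def2-SVP in the gas phase, unless something else is named, and a barrier is counted from the reactant at its lowest located minimum. The shifts come first, taken one functional after another and, within each, one basis set after another. Within the geometry's own functional, set against B3LYP-D3(BJ)/def2-SVP, B3LYP-D3(BJ)/6-31G(d)//B3LYP-D3(BJ)/def2-SVP lowers the barrier, counted from the reactant at its lowest located minimum, by 1.1 kcal/mol, both in electronic energy in the gas phase. With the other basis set there, set against B3LYP-D3(BJ)/def2-SVP, B3LYP-D3(BJ)/def2-TZVP//B3LYP-D3(BJ)/def2-SVP lowers the barrier, counted from the reactant at its lowest located minimum, by 3.1 kcal/mol, both in electronic energy in the gas phase. Turning to the next functional, set against B3LYP-D3(BJ)/def2-SVP, PBE0-D3(BJ)/def2-TZVP//B3LYP-D3(BJ)/def2-SVP raises the barrier, counted from the reactant at its lowest located minimum, by 2.6 kcal/mol, both in electronic energy in the gas phase. For the remaining functional, set against B3LYP-D3(BJ)/def2-SVP, ωB97X-D/def2-SVP//B3LYP-D3(BJ)/def2-SVP raises the barrier, counted from the reactant at its lowest located minimum, by 6.3 kcal/mol, both in electronic energy in the gas phase. With its other basis set, set against B3LYP-D3(BJ)/def2-SVP, ωB97X-D/def2-TZVP//B3LYP-D3(BJ)/def2-SVP raises the barrier, counted from the reactant at its lowest located minimum, by 3.2 kcal/mol, both in electronic energy in the gas phase.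

Now the barriers themselves, in that order of levels, with the geometry's own level in front. With the saddle point and the minima on both sides kept as optimised at B3LYP-D3(BJ)/def2-SVP, the barrier in electronic energy above the reactant at its lowest located minimum in the gas phase comes to 34.1 kcal/mol at B3LYP-D3(BJ)/def2-SVP, 33.0 kcal/mol at B3LYP-D3(BJ)/6-31G(d), 31.0 kcal/mol at B3LYP-D3(BJ)/def2-TZVP, 36.6 kcal/mol at PBE0-D3(BJ)/def2-TZVP, 40.4 kcal/mol at ωB97X-D/def2-SVP and 37.3 kcal/mol at ωB97X-D/def2-TZVP.

The reaction energy takes the same order, from the ring to the diene and carbon dioxide. The step carries a reaction energy in electronic energy between the separate, relaxed molecules of the two sides at B3LYP-D3(BJ)/def2-SVP in the gas phase that comes to 5.9 kcal/mol. It also carries a reaction energy in electronic energy between the separate, relaxed molecules of the two sides at B3LYP-D3(BJ)/6-31G(d)//B3LYP-D3(BJ)/def2-SVP in the gas phase that comes to 6.6 kcal/mol, and a reaction energy in electronic energy between the separate, relaxed molecules of the two sides at B3LYP-D3(BJ)/def2-TZVP//B3LYP-D3(BJ)/def2-SVP in the gas phase that comes to -1.2 kcal/mol. Beside these stand a reaction energy in electronic energy between the separate, relaxed molecules of the two sides at PBE0-D3(BJ)/def2-TZVP//B3LYP-D3(BJ)/def2-SVP in the gas phase that comes to 7.6 kcal/mol and a reaction energy in electronic energy between the separate, relaxed molecules of the two sides at ωB97X-D/def2-SVP//B3LYP-D3(BJ)/def2-SVP in the gas phase that comes to 8.2 kcal/mol. Last comes a reaction energy in electronic energy between the separate, relaxed molecules of the two sides at ωB97X-D/def2-TZVP//B3LYP-D3(BJ)/def2-SVP in the gas phase that comes to 1.4 kcal/mol.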